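`C1CC([C:6](=[O:9])[CH2:1][SiH3:2])C1`

Two bonds concern us on this board, Si2-O9 and Si2-C1, in the reaction `C1CC([C:6](=[O:9])[CH2:1][SiH3:2])C1>>C1CC([C:6]([O:9][SiH3:2])=[CH2:1])C1`. Si2-O9 forms and Si2-C1 breaks, and the silicon moves from the carbon to the oxygen. As drawn, from left to right, this step is a 1,3-shift of a silyl group from carbon to oxygen.

Let's read the left side slowly. C6 is a carbonyl carbon, double-bonded to O9 and single-bonded to C1, and C1 is a methylene that carries the silyl group. On the right side, Si2 is bonded to O9, and C1 is a terminal methylene. Two more bonds change as drawn: C1-C6 rises to a double bond, and C6-O9 drops to a single bond. A four-membered carbon ring hangs on the reacting unit, and it stands unchanged on both sides of the arrow.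

One saddle point connects these two structures, and we have several questions to put to it. How high is it? From which starting point do we count? Does the number stay put when we change the level of theory, and what happens when we change the medium? We want to know which number we mean whenever one of us says "the barrier".

We fix our terms now: the setting, unless another is named: electronic energy, ωB97M-V/def2-TZVP//B3LYP-D3(BJ)/def2-SVP, the gas phase, with a barrier measured from the reactant at its lowest located minimum. In that setting, the calculation gives a 28.7 kcal/mol barrier above the reactant at its lowest located minimum, in electronic energy at ωB97M-V/def2-TZVP//B3LYP-D3(BJ)/def2-SVP in the gas phase.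

Now for the starting point of the count. The path has a minimum of its own at the reactant end, and we can start there as well. Counted that way, the same saddle point stands at a 26.5 kcal/mol barrier above the minimum at the reactant end of the path, in electronic energy at ωB97M-V/def2-TZVP//B3LYP-D3(BJ)/def2-SVP in the gas phase.

Next we keep the structures and change the level of theory. On the geometries optimised at B3LYP-D3(BJ)/def2-SVP, the saddle point's and those of the minima on both sides, the barrier in electronic energy above the reactant at its lowest located minimum in the gas phase comes to 32.7 kcal/mol at B3LYP-D3(BJ)/def2-SVP, 30.6 kcal/mol at B3LYP-D3(BJ)/def2-TZVP, 33.9 kcal/mol at ωB97X-D/def2-SVP and 28.7 kcal/mol at ωB97M-V/def2-TZVP. Let's compare two of these with the level that produced the geometries. In the first comparison, going from B3LYP-D3(BJ)/def2-SVP to B3LYP-D3(BJ)/def2-TZVP//B3LYP-D3(BJ)/def2-SVP, in electronic energy in the gas phase, lowers the barrier, counted from the reactant at its lowest located minimum, by 2.1 kcal/mol. In the second, going from B3LYP-D3(BJ)/def2-SVP to ωB97X-D/def2-SVP//B3LYP-D3(BJ)/def2-SVP, in electronic energy in the gas phase, raises the barrier, counted from the reactant at its lowest located minimum, by 1.2 kcal/mol.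

The medium comes last, with two continuum models for each of two solvents. We begin with the first solvent: at B3LYP-D3(BJ)/def2-SVP, in electronic energy, a conductor-like polarizable continuum model of acetonitrile in place of the gas phase moves the barrier, counted from the reactant at its lowest located minimum, by 0.4 kcal/mol: the two values count as about the same. Its second model comes next: at B3LYP-D3(BJ)/def2-SVP, in electronic energy, the SMD (solvation model based on density) continuum model of acetonitrile in place of the gas phase moves the barrier, counted from the reactant at its lowest located minimum, by 0.1 kcal/mol: the two values count as about the same. We turn to the other solvent: at B3LYP-D3(BJ)/def2-SVP, in electronic energy, a conductor-like polarizable continuum model of toluene in place of the gas phase moves the barrier, counted from the reactant at its lowest located minimum, by 0.2 kcal/mol: the two values count as about the same. Its second model completes the set: at B3LYP-D3(BJ)/def2-SVP, in electronic energy, the SMD (solvation model based on density) continuum model of toluene in place of the gas phase moves the barrier, counted from the reactant at its lowest located minimum, by 0.3 kcal/mol: the two values count as about the same.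

Where does the step lead? Past the saddle point, the path reaches `C=C(O[SiH3])C1CCC1`. The step shows a -6.6 kcal/mol reaction energy between the minima at the two ends of the path, in electronic energy at B3LYP-D3(BJ)/def2-SVP in the gas phase. It also shows a -9.3 kcal/mol reaction energy between the minima at the two ends of the path, in electronic energy at ωB97M-V/def2-TZVP//B3LYP-D3(BJ)/def2-SVP in the gas phase.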